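How high is the barrier to turning this amide, and what shape does the molecule take on the way over? Start with the drawing: `c1c(CCCCC(=O)[C@@H:3]2CC[CH2:6][N:5]2[C:7]([C:1](c2ccccc2)=[O:2])=[O:4])cccc1`. Both energies and geometries stem from OrbMol v2, a neural network potential. The core is a pyrrolidine ring with N5 as its nitrogen. The ring carbon C3 is a stereocentre, and it carries a ketone whose alkyl chain ends in a phenyl ring. The ring carbon C6 is a bare methylene bonded to N5. On N5 sits the acyl group: C7 bears O4 and is bonded to C1, which bears O2 and a phenyl ring, giving adjacent carbonyls. The motion is a rotation about the carbon-nitrogen bond in a tertiary amide. Everything on C7 turns as one unit, while C3 and C6 are the ring atoms that flank the axis at its nitrogen end.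

Which of them faces O4 at each stop? How far does the C7-N5 bond stretch? Does N5 stay in one plane or pucker during the turn? Do the adjacent carbonyls keep their bond length and their mutual tilt?

Take the torsions first. In the first minimum C3 stands on the side of O4, and in the second minimum C6 does. The dihedral angle O4-C7-N5-C6 moves from about 180° in the first minimum to 50° at the saddle and to about -5° in the second minimum. In the first minimum the torsion O4-C7-N5-C3 is about -5°, at the saddle point -68°, in the second minimum about -175°. At the saddle point C3 and C6 straddle the carbonyl plane and lean toward O4.

Now the nitrogen end. C7-N5 stands at 1.43 Å in the transition structure, against 1.34 Å in the first minimum and 1.35 Å in the second minimum. The sum of the three bond angles at N5 reads about 330° at the transition state, against 360° in the first minimum and 360° in the second minimum.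

Then the pair of carbonyls. C7-C1 stays at 1.53 Å throughout. The tilt about C1-C7, counted from flat, moves from about 70° through about 50° at the saddle to about 90°. OrbMol v2 stands in for ωB97M-V/def2-TZVPD.

Last, the energies. The zero is the starting form, with gas-phase electronic energy. The turn passes through a saddle point 19.9 kcal/mol above the start. The barrier belongs to a single starting conformer. Counted from the start, the final form is 4.7 kcal/mol higher. That leaves 15.2 kcal/mol for the reverse step. Only one of the two ways over the top was computed.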